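`O[CH:2]=[O:3].C=[CH:9][O:4]N`

A hydroxyl group and a hydrogen sit on the reacting carbon C2 of formic acid, and a methylene end sits next to the reacting carbon C9 of the other molecule, as the drawn reaction shows: `O[CH:2]=[O:3].C=[CH:9][O:4]N>>C=[CH:9][O:3][CH:2](O)[O:4]N`. What changes in this step is this: two carbon-oxygen bonds form, a carbon-oxygen bond breaks and a carbon-oxygen double bond becomes a single bond; the class of this step holds steps that start from two molecules, taken from a public data set and computed anew, that share one pattern of such changes with it. Of a structure only the changing bonds, and which of them have an atom in common, decide on membership; 10 non-hydrogen atoms is the largest member's size. Formic acid, `O[CH:2]=[O:3]`, has C2 doubly bonded to O3, and O3 has no further neighbour. The other molecule, `C=[CH:9][O:4]N`, is a hydroxylamine with a vinyl group on its oxygen: O4 is bonded to the amino nitrogen on one side and to C9 on the other. C9 is the inner carbon of the vinyl group, carrying one hydrogen and a double bond to the methylene end. In this step C9-O4 breaks, O4-C2 forms, C9-O3 forms and C2-O3 drops to a single bond. At the saddle point the reacting atoms C2, O3, C9 and O4 make a ring of four atoms. The product, `C=[CH:9][O:3][CH:2](O)[O:4]N`, has O3 as the new link between C9 and C2: C9 now bears O3 in place of O4, and C2 bears single bonds to O3, O4, the hydroxyl group and one hydrogen. Geometries from B3LYP-D3(BJ)/def2-SVP; on them electronic energies in the gas phase, barriers from the separated molecules. This step's barrier reads 63.1 kcal/mol at B3LYP-D3(BJ)/def2-SVP and 64.3 kcal/mol at ωB97M-V/def2-TZVP, a move by +1.2 kcal/mol. For that change the class's median is +2.9 kcal/mol over 102 steps computed alike; eight of ten lie between +1.4 kcal/mol and +4.6 kcal/mol; this step lies under the lower end of that span. What carries over to a next step computed alike is the barrier at B3LYP-D3(BJ)/def2-SVP plus the class's median, with an allowance of 1.7 kcal/mol, as an estimate of the barrier at ωB97M-V/def2-TZVP: in the class itself that held for eight of ten or more of the steps. If nothing is added, this step's barrier at B3LYP-D3(BJ)/def2-SVP is 1.2 kcal/mol off the one at ωB97M-V/def2-TZVP; once the median is added the distance is 1.7 kcal/mol (the sum: 66.0 kcal/mol): within the allowance; here the barrier at B3LYP-D3(BJ)/def2-SVP taken as it is lies nearer than the sum; the allowance is the longer of the span's two sides from the median, so a step beyond the end nearer the median can still lie within the allowance. This step is itself among the 102 steps counted.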